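What does "the barrier" of the step `c1n[cH:3][n:4][n:7][cH:1]1.CO[C:8]#[CH:6]>>CO[c:8]1[cH:1]cn[cH:3][cH:6]1.[N:7]#[N:4]` amount to, and how does the number depend on its starting point and on the method?

The bonds C1-C8 and C3-C6 have to form, and the bonds C1-N7 and N4-C3 have to break. C8 carries the methoxy group and C6 carries a hydrogen, and both atoms come from the alkyne `C#COC`. The ring of `c1[cH:1][n:7][n:4][cH:3]n1` has six atoms. N4 and N7 stay bonded to each other and leave that ring as dinitrogen. The new ring of `COc1ccncc1` also has six atoms.

The step drawn here, read from left to right, is a Diels-Alder reaction of a triazine or pyridazine with an alkyne in which dinitrogen leaves in the same kinetic step. From the saddle point the path followed at this level leads down to the aromatic ring and dinitrogen and passes the bicyclic adduct's geometry without stopping at a minimum.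

How high does the saddle point stand? From which zero is that height counted? What becomes of the height when the geometries stay and the method changes?

For all that comes next, unless the sentence names something else, read every energy as electronic energy at ωB97M-V/def2-TZVP on geometries from B3LYP-D3(BJ)/def2-SVP in the gas phase and every barrier as measured from the separated molecules. The calculation assigns the step a barrier of 22.5 kcal/mol above the separated molecules, in electronic energy at ωB97M-V/def2-TZVP//B3LYP-D3(BJ)/def2-SVP in the gas phase.

The two molecules also form a complex, and the minimum at the reactant end of the path is a starting point of its own. Taken from there, the saddle point stands at a barrier of 27.1 kcal/mol above the complex of the two partners, in electronic energy at ωB97M-V/def2-TZVP//B3LYP-D3(BJ)/def2-SVP in the gas phase.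

How far apart do the two zeros lie? Counted from the complex of the two partners the barrier in electronic energy at B3LYP-D3(BJ)/def2-SVP in the gas phase is 6.6 kcal/mol higher than counted from the separated molecules. The depth of the complex is no sharp number here: in a double-zeta basis close partners borrow each other's basis functions, and that lowers both the complex and the transition state by a few kcal/mol against the separated molecules.

Now the method. What does each one give on the same structures? On the geometries optimised at B3LYP-D3(BJ)/def2-SVP, the saddle point's and those of the minima on both sides, the barrier in electronic energy above the separated molecules in the gas phase comes to 19.3 kcal/mol at B3LYP-D3(BJ)/def2-SVP, 18.4 kcal/mol at PBE0-D3(BJ)/def2-TZVP, 25.6 kcal/mol at ωB97X-D/def2-TZVP and 22.5 kcal/mol at ωB97M-V/def2-TZVP.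

How far does each method stand from the one that produced the geometries? Set against B3LYP-D3(BJ)/def2-SVP, PBE0-D3(BJ)/def2-TZVP//B3LYP-D3(BJ)/def2-SVP moves the barrier, counted from the separated molecules, by 0.9 kcal/mol: the two values count as about the same; both barriers are in electronic energy in the gas phase. The second comparison runs the same way: set against B3LYP-D3(BJ)/def2-SVP, ωB97X-D/def2-TZVP//B3LYP-D3(BJ)/def2-SVP raises the barrier, counted from the separated molecules, by 6.3 kcal/mol; both barriers are in electronic energy in the gas phase.

Where does the step lead? The step ends with a -109.8 kcal/mol reaction energy between the minima at the two ends of the path, in electronic energy at ωB97M-V/def2-TZVP//B3LYP-D3(BJ)/def2-SVP in the gas phase. The same path carries a -106.2 kcal/mol reaction energy between the minima at the two ends of the path, in electronic energy at B3LYP-D3(BJ)/def2-SVP in the gas phase.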